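`CCC[C@H](C)[CH:7]=[O+:6][BH-:1](C)C`

Two bonds to look for, H1-C7 and B1-H1: which one has to be made, and which one broken? Read it off the reaction as drawn: `CCC[C@H](C)[CH:7]=[O+:6][BH-:1](C)C>>CCC[C@H](C)[CH2:7][O:6][B:1](C)C`. The step drawn here, read from left to right, is a hydride shift from boron to carbon in the Lewis adduct of a borane and a carbonyl compound. H1-C7 is the new bond, and B1-H1 is the one that is lost. What do you have on the left? You have one molecule, the adduct, with boron B1 bound to oxygen O6. O6 carries a formal positive charge, and B1 carries a formal negative charge. B1 has four bonds: one to O6, one to H1 and two to methyl groups. O6 is joined to C7 by a double bond, and C7 is the carbonyl carbon of an aldehyde, with one hydrogen of its own. The chain on C7 is branched at a stereocentre right next to that carbon. And on the right? You again have one molecule, a borinic ester, and you can find no formal charge anywhere in it. C7-O6 drops to a single bond, which makes C7 a methylene carbon. B1 is left with three bonds, and O6 now links that boron to the methylene carbon.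

In this class one molecule becomes another; each reaction energy is the difference between the reactant and the product, each at its lowest located minimum: what the product side has, less what the reactant side has; the level is B3LYP-D3(BJ)/def2-SVP in the gas phase, for geometries and harmonic frequencies too. This step has an electronic reaction energy of -43.9 kcal/mol; with zero-point energy it stands at -41.4 kcal/mol: a correction of +2.5 kcal/mol. The correction is a change in zero-point energy, the energy that every vibration keeps even at absolute zero: as many molecules leave as entered, and what changes is how stiff the vibrations are. Across all classes, over 14,077 computed steps in which one molecule becomes another (none larger than 26 non-hydrogen atoms), around a median of 0.0 kcal/mol, four in five of the corrections lie from -0.9 kcal/mol to +1.8 kcal/mol; without a class to go by, the estimate is the electronic reaction energy itself, give or take 1.8 kcal/mol. For the 253 steps counted in this class alone the correction has a median of +2.6 kcal/mol and spans +2.1 kcal/mol to +2.8 kcal/mol in four cases of five; this step lies inside that range. The class's rule gives a further step's reaction energy with zero-point energy as its electronic reaction energy plus 2.6 kcal/mol, give or take 0.5 kcal/mol (how far that range reaches from its median); neither margin says how accurate a reaction energy is at this level: each measures the spread of the correction. Worked on this step, the rule by the count of molecules keeps -43.9 kcal/mol; computed: -41.4 kcal/mol; 2.5 kcal/mol apart, outside the count's margin of 1.8 kcal/mol. The class's rule on this step: -43.9 kcal/mol plus 2.6 kcal/mol gives -41.3 kcal/mol, 0.1 kcal/mol from the computed -41.4 kcal/mol, inside the class's margin of 0.5 kcal/mol; the nearer estimate is the class's.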